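`C[C@H:6]([OH:3])[C@@H:1](N)[OH:5]`

Look at the bonds before anything else. C1-O3 forms and C6-O5 forms, while C1-O5 breaks and C6-O3 breaks. Here is the whole step with its labels: `C[C@H:6]([OH:3])[C@@H:1](N)[OH:5]>>C[C@@H:6]([OH:5])[C@H:1](N)[OH:3]`.

What does that mean in the drawing? In the reactant `C[C@H:6]([OH:3])[C@@H:1](N)[OH:5]`, C1 and C6 are neighbours joined by a single bond. C1 carries an amino group and the hydroxyl oxygen O5. C6 carries a methyl group and the hydroxyl oxygen O3. In the product `C[C@@H:6]([OH:5])[C@H:1](N)[OH:3]` the two hydroxyl groups have changed places: O3 sits on C1 and O5 sits on C6. Both oxygens keep their hydrogens, and the bond between the two carbons is there on both sides. The four reacting atoms, two carbons and two oxygens, form a ring of four atoms at the transition state.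

You can now put the questions. How far from each carbon does each oxygen stand at the saddle point? Are the breaking bonds or the forming bonds further along there? And what does a swap of this kind cost?

Bond orders (Wiberg, IAO basis) and IAO charges are ours, at B3LYP-D3(BJ)/def2-SVP on the geometries of the RGD1 data set. The saddle point and the energies are that set's own: electronic energies at B3LYP-D3/TZVP in the gas phase, each side as the set optimised it. The set assigned the saddle point to this reaction with a trained classifier, and it reports no path followed from it at a DFT level.

Take the distances. The optimised saddle point has lengths of 2.14 Å for C1-O3 and 1.93 Å for C6-O5 and 2.09 Å for C1-O5 and 1.98 Å for C6-O3 at the transition state. How much bonding is left at such separations? Around C1 you find C1-O3 with a bond order of 0.22 and C1-O5 with a bond order of 0.26. Around C6 you find C6-O5 with a bond order of 0.41 and C6-O3 with a bond order of 0.38.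

Now compare, at each carbon, the oxygen that is given up with the oxygen that is taken on. At the carbon with the amino group, C1-O5 is further along than C1-O3 at the transition state. In shares of the change: C1-O5 stands at 75% of its change in bond order at the transition state, and C1-O3 stands at 20% of its change in bond order. At the carbon with the methyl group, at the transition state, C6-O3 is further along than C6-O5. There C6-O3 stands at 62% of its change in bond order at the transition state, and C6-O5 stands at 40% of its change in bond order.

Which side does the saddle point look like? Over the whole set, the four forming and breaking bonds have made 49% of their change in bond order on average, and the transition state is central. How evenly do the four bonds share the change? The calculation gives a synchronicity of 0.74 at the transition state.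

Only now the energy. How high is the climb? The swap comes with a barrier above the reactant that comes to 71.1 kcal/mol. How do the two sides compare? For the step you have a reaction energy of 0.0 kcal/mol. And the way back? It has a 71.1 kcal/mol reverse barrier above the product.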